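`[CH:3]#[N+:5][NH-:2].COC(=O)[C:7](C1CC1)=[O:6]`

C3-O6 and N2-C7 are the two bonds that have to be made in `[CH:3]#[N+:5][NH-:2].COC(=O)[C:7](C1CC1)=[O:6]>>COC(=O)[C@:7]1(C2CC2)[NH:2][N:5]=[CH:3][O:6]1`. The step drawn here, read from left to right, is a 1,3-dipolar cycloaddition of a nitrile imine to a carbonyl group. Partner A is `[CH:3]#[N+:5][NH-:2]`, which bears N2, C3 and N5, and partner B is `COC(=O)[C:7](=[O:6])C1CC1`, which bears O6 and C7. Neither partner has a bond drawn as broken outright in the product. O6-C7 drops to a single bond and C3-N5 goes from triple to double, while N5-N2 is drawn single on both sides. Partner A carries a formal positive charge on N5 and a formal negative charge on N2, and one hydrogen each on C3 and N2. On partner B, C7 is the carbonyl carbon, and it bears the ester group and a three-membered carbon ring. In the product C7 bears four groups: O6, N2, the ester group and that ring. The product is a five-membered ring.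

What stays open? How far have the two new bonds come at the transition state, does one of them stand further along, and what does the climb cost?

Distances are the plainest place to begin. The optimised saddle point has C3-O6 at 2.01 Å and N2-C7 at 2.23 Å at the transition state. Those two bonds finish with a C3-O6 distance of 1.36 Å at the product end of the path and an N2-C7 distance of 1.49 Å. A distance alone leaves the extent of bonding open. By bond order is meant the Wiberg bond order in the IAO basis, by charge the IAO charge, at B3LYP-D3(BJ)/def2-SVP. Which of the two new bonds has come further? The bond order of C3-O6 at the transition state, 0.29, and that of N2-C7, 0.28, are about the same, and at the transition state, N2-C7 and C3-O6 are about equally far along. On average the two forming bonds stand at 28% of their change in bond order at the transition state, and this is an early transition state. The path has a single stage.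

And the bonds that lose order? The saddle point has a C3-N5 bond order of 2.18 at the transition state, an O6-C7 bond order of 1.54 and an N5-N2 bond order of 1.38.

Which partner gives electrons on the way there? In the calculation, partner A has given up 0.15 e of charge at the transition state, and partner B has taken up 0.15 e of charge at the transition state. Which pair of frontier orbitals stands closer? The gap from the HOMO of partner B to the LUMO of partner A at B3LYP-D3(BJ)/def2-SVP, 6.3 eV, is larger than the gap from the HOMO of partner A to the LUMO of partner B at B3LYP-D3(BJ)/def2-SVP, 4.5 eV.

Now the cost of reaching that point. For the energies, energies are given in free energy (low modes after Grimme, 1 atm) at ωB97X-D/def2-TZVP//B3LYP-D3(BJ)/def2-SVP in the gas phase and a barrier is counted from the complex of the two partners, unless something else is named. How high is the climb? The calculation puts the step at a 14.9 kcal/mol barrier at ωB97X-D/def2-TZVP//B3LYP-D3(BJ)/def2-SVP in the gas phase, in free energy (low modes after Grimme, 1 atm), above the complex of the two partners.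

What does it cost to bend each partner into shape? The electronic distortion energy of partner B at B3LYP-D3(BJ)/def2-SVP in the gas phase, 4.5 kcal/mol, is smaller than that of partner A, 17.5 kcal/mol. What comes back from the contact between the bent partners? The 17.5 kcal/mol of electronic energy to distort partner A, the 4.5 kcal/mol of electronic energy to distort partner B and the electronic interaction energy of -19.7 kcal/mol between them add up to the barrier of 2.3 kcal/mol in electronic energy above the separated molecules at B3LYP-D3(BJ)/def2-SVP in the gas phase.

Where does the step end? The path closes with a -38.5 kcal/mol reaction energy at ωB97X-D/def2-TZVP//B3LYP-D3(BJ)/def2-SVP in the gas phase, in free energy (low modes after Grimme, 1 atm), between the minima at the two ends of the path.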